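Let us begin with the frontier orbitals of the two molecules in this reaction: `CO[c:2]1[cH:3][cH:1][cH:4]c(=O)[o:5]1.C[C:8]#[CH:9]>>CO[C@@:2]12[CH:3]=[CH:1][C@@H:4](C(=O)[O:5]1)[CH:9]=[C:8]2C`. Partner A is `CO[c:2]1[cH:3][cH:1][cH:4]c(=O)[o:5]1`, which bears C1, C2, C3, C4 and O5, and partner B is `[CH:9]#[C:8]C`, which bears C8 and C9. For partner A the calculation places the HOMO of partner A at -6.0 eV at B3LYP-D3(BJ)/def2-SVP and the LUMO of partner A at -1.4 eV at B3LYP-D3(BJ)/def2-SVP. Partner B has the HOMO of partner B at -7.3 eV at B3LYP-D3(BJ)/def2-SVP and the LUMO of partner B at 1.3 eV at B3LYP-D3(BJ)/def2-SVP. Which pairing of filled and empty orbital has the gap you should look at? The gap from the HOMO of partner A to the LUMO of partner B at B3LYP-D3(BJ)/def2-SVP, 7.3 eV, is larger than the gap from the HOMO of partner B to the LUMO of partner A at B3LYP-D3(BJ)/def2-SVP, 5.9 eV.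

As drawn, from left to right, this step is a Diels-Alder reaction of a 2-pyrone with an alkyne.

Now read the structures. Partner A is a six-membered ring. C2 carries the methoxy group and is bonded to O5, and C4 is bonded to the ring carbonyl carbon. In partner B, C8 bears the methyl group and C9 a hydrogen. Which bonds must form? You can see two in the drawing, C4-C9 and C2-C8. In the product, C1-C3 is a double bond and C9-C8 is a double bond as well. What do the two new contacts look like at the saddle point, and how far has each bond come?

The optimised structure has lengths of 2.13 Å for C4-C9 and 2.27 Å for C2-C8 at the transition state. Against these stand a C4-C9 distance of 1.52 Å at the product end of the path and a C2-C8 distance of 1.54 Å. By bond order is meant the Wiberg bond order in the IAO basis, by charge the IAO charge, at B3LYP-D3(BJ)/def2-SVP. On that measure, you find C4-C9 with a bond order of 0.39 at the transition state and C2-C8 with a bond order of 0.30. On average the two forming bonds stand at 35% of their change in bond order. Where does that put the saddle point between the two ends? This is an early transition state. And the bonds of the ring? Look at C1-C3 with a bond order of 1.51 at the transition state, C4-C1 with a bond order of 1.32 and C3-C2 with a bond order of 1.27, and beside them C2-O5 with a bond order of 1.06 and C9-C8 with a bond order of 2.41.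

Which way does charge run between the partners? Partner A has given up 0.04 e of charge at the transition state, and partner B has taken up 0.04 e of charge at the transition state. The saddle point has a single imaginary frequency of 520i cm-1, and the path has a single stage.

Now for the height of the climb. Energies are given in electronic energy at ωB97M-V/def2-TZVP//B3LYP-D3(BJ)/def2-SVP in the gas phase and a barrier is counted from the complex of the two partners, unless something else is named. How high is it, then? The calculation finds a barrier of 31.1 kcal/mol at ωB97M-V/def2-TZVP//B3LYP-D3(BJ)/def2-SVP in the gas phase, in electronic energy, above the complex of the two partners. What does it cost to bend each partner into shape? The electronic distortion energy of partner A at B3LYP-D3(BJ)/def2-SVP in the gas phase, 21.2 kcal/mol, is larger than that of partner B, 16.2 kcal/mol. Next comes an electronic interaction energy of -15.2 kcal/mol between the two distorted partners at the transition state at B3LYP-D3(BJ)/def2-SVP in the gas phase. And where does the step end? The calculation puts its end at a -27.5 kcal/mol reaction energy at ωB97M-V/def2-TZVP//B3LYP-D3(BJ)/def2-SVP in the gas phase, in electronic energy, between the minima at the two ends of the path.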